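Note to self, groups first: `C=CC[N+:1](=[CH2:2])[O-:5].NC(=O)[CH:9]=[CH2:3]>>C=CC[N:1]1[CH2:2][CH2:3][C@H:9](C(N)=O)[O:5]1`. On the left, N1 carries an allyl group, a double bond to the bare methylene C2, and O5; N1 holds the formal positive charge and O5 the formal negative one. In the partner, acrylamide, C9 carries a primary amide group and one hydrogen, and its double bond runs to the unsubstituted methylene end C3.

As drawn, from left to right, this step is a 1,3-dipolar cycloaddition of a nitrone to an alkene.

Two bonds form, and each joins one molecule to the other. C2, the carbon end of the three-atom unit C2, N1, O5, forms a new bond to the methylene end C3: that is C2-C3. O5, the oxygen end of that unit, forms a new bond to C9, the carbon with the amide group: that is O5-C9. The drawing fixes this orientation, so the amide-bearing carbon is tied to oxygen and the unsubstituted methylene to carbon. C2-N1 drops to a single bond, and C3-C9 drops to a single bond. N1-O5 is drawn single on both sides of the arrow. The allyl double bond and the amide group are drawn unchanged.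

New on the right is a five-membered ring closed through C2-C3 and O5-C9. N1 is now a neutral nitrogen with three single bonds, one of them to the allyl group, and C9 is a stereocentre, drawn with one configuration, that bears the amide group. In the calculation the transition state is endo, with the amide carbonyl group s-cis to the C3-C9 double bond and the reacting atoms in a ring of five atoms.

On geometries from B3LYP-D3(BJ)/def2-SVP throughout: electronic energies in the gas phase, with barriers from the complex of the two partners. The two molecules first bind to a complex that lies 9.0 kcal/mol below them at M06-2X/def2-TZVP; from the separated molecules the saddle point stands at 6.6 kcal/mol: the barriers here count from the complex, where the climb starts. -0.9 kcal/mol: by so much this step's barrier moves from M06-2X/def2-TZVP, 15.6 kcal/mol, to ωB97M-V/def2-TZVP, 14.7 kcal/mol. The class's own record, 386 steps computed alike: a median move of -0.7 kcal/mol, eight of ten from -1.1 kcal/mol to -0.1 kcal/mol: this step lies inside that span. The barrier at M06-2X/def2-TZVP with the class's median added came within 0.6 kcal/mol of the barrier at ωB97M-V/def2-TZVP in eight of ten or more of these steps: allow for as much on a next step of the class. For this step the sum is 14.9 kcal/mol and the barrier at ωB97M-V/def2-TZVP 14.7 kcal/mol: 0.2 kcal/mol apart, within the allowance; with nothing added the two barriers lie 0.9 kcal/mol apart; this step is one of the 386 steps counted.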